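In `F[C:6]1=[CH:7][CH2:3][N:4]=[N:8][C@H:1]1c1ccccc1>>F/[C:6]([CH:7]=[CH2:3])=[CH:1]/c1ccccc1.[N:4]#[N:8]`, C3-N4 and C1-N8 have to break. I read the ring on the left side. It has six atoms: C1, C6, C7, C3, N4 and N8. C1 carries the phenyl group and C6 carries the fluorine. With both carbon-nitrogen bonds gone, the two nitrogens leave as `[N:4]#[N:8]`. N8-N4 rises to a triple bond. The four ring carbons remain in the diene `[CH2:3]=[CH:7]/[C:6](F)=[CH:1]\c1ccccc1`. C3-C7 rises to a double bond. C6-C1 rises to a double bond. C7-C6 drops to a single bond. That closes my list of bonds, and I commit to it.

As drawn, from left to right, this step is a retro-Diels-Alder loss of dinitrogen from a 3,6-dihydropyridazine to a diene.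

Now I pin down the structures I am working with. The saddle point and the minima on both sides were optimised at B3LYP-D3(BJ)/def2-SVP. Every other level I use is a single point on those structures. I have three questions. How high is the barrier? How much energy lies between the two sides? How far does each of those numbers differ from one level to the next?

I fix the counting now. Barriers are counted from the reactant at its lowest located minimum; unless something else is named they are given in electronic energy, in the gas phase, at B3LYP-D3(BJ)/def2-SVP.

I begin with the height of the saddle point. The calculation finds an 8.2 kcal/mol barrier in electronic energy above the reactant at its lowest located minimum at B3LYP-D3(BJ)/def2-SVP in the gas phase. Now the two sides. Their computed difference is a -36.4 kcal/mol reaction energy in electronic energy between the separate, relaxed molecules of the two sides at B3LYP-D3(BJ)/def2-SVP in the gas phase.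

I go on one level at a time. What does the next single point give for the barrier? This one yields an 8.8 kcal/mol barrier in electronic energy above the reactant at its lowest located minimum at B3LYP/def2-SVP//B3LYP-D3(BJ)/def2-SVP in the gas phase. For the two sides it has a -41.8 kcal/mol reaction energy in electronic energy between the separate, relaxed molecules of the two sides at B3LYP/def2-SVP//B3LYP-D3(BJ)/def2-SVP in the gas phase. I note the shift. In electronic energy in the gas phase, the change from B3LYP-D3(BJ)/def2-SVP to B3LYP/def2-SVP//B3LYP-D3(BJ)/def2-SVP moves the barrier, counted from the reactant at its lowest located minimum, by 0.6 kcal/mol, which counts as about the same.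

Then the basis sets, one after another. What is the barrier with the next of them? This single point returns a 7.4 kcal/mol barrier in electronic energy above the reactant at its lowest located minimum at B3LYP-D3(BJ)/6-31G(d)//B3LYP-D3(BJ)/def2-SVP in the gas phase. The two sides come out with a -35.4 kcal/mol reaction energy in electronic energy between the separate, relaxed molecules of the two sides at B3LYP-D3(BJ)/6-31G(d)//B3LYP-D3(BJ)/def2-SVP in the gas phase. Again I note the shift. In electronic energy in the gas phase, the change from B3LYP-D3(BJ)/def2-SVP to B3LYP-D3(BJ)/6-31G(d)//B3LYP-D3(BJ)/def2-SVP moves the barrier, counted from the reactant at its lowest located minimum, by 0.8 kcal/mol, which counts as about the same.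

I take another basis set next, on the same structures. What does the saddle point cost now? This single point carries a 6.9 kcal/mol barrier in electronic energy above the reactant at its lowest located minimum at B3LYP-D3(BJ)/def2-TZVP//B3LYP-D3(BJ)/def2-SVP in the gas phase. Across the step I find a -42.3 kcal/mol reaction energy in electronic energy between the separate, relaxed molecules of the two sides at B3LYP-D3(BJ)/def2-TZVP//B3LYP-D3(BJ)/def2-SVP in the gas phase. The shift comes next. In electronic energy in the gas phase, the change from B3LYP-D3(BJ)/def2-SVP to B3LYP-D3(BJ)/def2-TZVP//B3LYP-D3(BJ)/def2-SVP lowers the barrier, counted from the reactant at its lowest located minimum, by 1.3 kcal/mol.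

One level remains, and I keep the same structures for it. What barrier does it give? This last single point has an 11.1 kcal/mol barrier in electronic energy above the reactant at its lowest located minimum at M06-2X/6-311+G(d,p)//B3LYP-D3(BJ)/def2-SVP in the gas phase. For the two sides it returns a -40.4 kcal/mol reaction energy in electronic energy between the separate, relaxed molecules of the two sides at M06-2X/6-311+G(d,p)//B3LYP-D3(BJ)/def2-SVP in the gas phase. I close with its shift. In electronic energy in the gas phase, the change from B3LYP-D3(BJ)/def2-SVP to M06-2X/6-311+G(d,p)//B3LYP-D3(BJ)/def2-SVP raises the barrier, counted from the reactant at its lowest located minimum, by 2.9 kcal/mol.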